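The bonds to be made and broken can be read from the labels of `C[C:4]#[N+:3][O-:6].COc1ccc(C[C:8]#[CH:5])cc1>>COc1ccc(C[c:8]2[o:6][n:3][c:4](C)[cH:5]2)cc1`: C4-C5 and O6-C8 have to be made, and none of the links between the labelled atoms has to be broken. The step drawn here, read from left to right, is a 1,3-dipolar cycloaddition of a nitrile oxide to an alkyne. The nitrile oxide `C[C:4]#[N+:3][O-:6]` is an unbranched chain of four heavy atoms: a methyl group on C4, a triple bond from C4 to N3, and a single bond from N3 to O6. N3 carries the formal positive charge and O6 the formal negative charge, and C4 and O6 are the two ends of the three-atom unit that reacts. The alkyne `[CH:5]#[C:8]Cc1ccc(OC)cc1` is terminal: C5 carries one hydrogen beside its triple bond to C8, and C8 carries a methylene group. That methylene group links the alkyne to a benzene ring, and the same ring bears a methoxy group in the para position. Neither the methyl group nor the methylene group is among the atoms whose bonds change. The two new bonds join the ends of the three-atom unit to the ends of the alkyne, with C4 going to the hydrogen-bearing carbon C5 and O6 going to C8, the carbon with the methylene group. In a Kekulé drawing of the product, C4-N3 drops to a double bond and C5-C8 drops to a double bond. The product holds a new five-membered ring of O6, N3, C4, C5 and C8 and has no formal charges; C4 keeps its methyl group, C5 its hydrogen and C8 its methylene group. Barriers from the separated molecules, in electronic energy, in the gas phase, on geometries optimised at B3LYP-D3(BJ)/def2-SVP. 15.2 kcal/mol at B3LYP/def2-SVP, 10.6 kcal/mol at B3LYP-D3(BJ)/def2-SVP: this step's barrier moves by -4.6 kcal/mol between the two. The class's own record, 117 steps computed alike: a median move of -6.8 kcal/mol, eight of ten from -8.5 kcal/mol to -5.2 kcal/mol: this step lies over the upper end of that span. What to allow for on a next step of this class computed alike: 1.7 kcal/mol around the barrier at B3LYP/def2-SVP with the class's median added, as in eight of ten or more of these steps. For this step the sum is 8.4 kcal/mol and the barrier at B3LYP-D3(BJ)/def2-SVP 10.6 kcal/mol: 2.2 kcal/mol apart, outside the allowance; without the median added the miss is 4.6 kcal/mol; this step is itself among the 117 steps counted.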